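Which bonds have to be made and broken in `C1CC[Se:4]C1.FC(F)(F)[C:2](=[O:8])[O:7][OH:9]>>C1CC[Se:4](=[O:9])C1.FC(F)(F)[C:2]([OH:8])=[O:7]`, and what does each molecule become? Se4-O9 and H9-O8 have to be made, and O9-H9 and O9-O7 have to be broken. As drawn, from left to right, this step is an oxidation of a selenide to the selenoxide by a peracid. The selenide on the left is a saturated ring of five atoms, four of them carbon and one selenium. Its selenium is Se4, which carries no oxygen on this side. In the peracid beside it, the trifluoromethyl group stands on C2, O8 is the carbonyl oxygen on C2, and O7 and O9 form the peroxide link, with H9 on O9 at its end. On the right, O9 has parted from O7 and from H9 and stands on Se4 alone. The selenoxide is drawn with a double bond between Se4 and O9, and with no formal charge on either atom. The other product is trifluoroacetic acid. The former H9 stands on O8 there, so O8 is its hydroxyl oxygen. C2-O8 drops to a single bond. O7-C2 rises to a double bond, and O7 is the carbonyl oxygen of the acid. In this class two molecules become two others; the level is B3LYP-D3(BJ)/def2-SVP in the gas phase, for geometries and harmonic frequencies too; each reaction energy is the difference between the separate, relaxed molecules of the two sides: what the product side has, less what the reactant side has. For this step the calculation gives a reaction energy of -27.7 kcal/mol in electronic energy and of -28.1 kcal/mol with zero-point energy: its correction is -0.4 kcal/mol. The correction is a change in zero-point energy, the energy that every vibration keeps even at absolute zero: the product side's zero-point energy less the reactant side's. Class aside, over 2,488 computed steps in which two molecules become two others, none larger than 24 non-hydrogen atoms, the corrections have their median at +1.2 kcal/mol; -0.2 kcal/mol to +1.8 kcal/mol holds four in five; where no class is known, the rule by the count of molecules adds nothing to the electronic reaction energy; keep a margin of 1.8 kcal/mol. A step run backwards has the opposite correction, though, so that estimate holds only for steps like those counted. For the 48 steps counted in this class alone the correction has a median of -0.3 kcal/mol and spans -0.5 kcal/mol to -0.1 kcal/mol in four cases of five; this step's own correction lies inside that range. Knowing the class sharpens the estimate: take 0.3 kcal/mol off the electronic reaction energy of a further step to reach the one with zero-point energy, margin 0.2 kcal/mol, that range's farthest reach from its median, which covers at least four in five of the counted steps; both margins are on the correction between the two kinds of energy, neither on the level's own error; a class whose margin is over half of its median (0.2 kcal/mol on 0.3 kcal/mol) settles the correction's sign in four cases of five and leaves its size between -0.5 kcal/mol and -0.1 kcal/mol: the sign carries over, the amount does not. Here the rule by the count of molecules leaves -27.7 kcal/mol as it stands, and the calculation gives -28.1 kcal/mol: a gap of 0.4 kcal/mol, inside that rule's margin of 1.8 kcal/mol. By the class's median, -27.7 kcal/mol less 0.3 kcal/mol, the estimate for this step is -28.0 kcal/mol: a gap of 0.1 kcal/mol to the computed -28.1 kcal/mol, inside the class's margin of 0.2 kcal/mol; here the class's rule comes nearer.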